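`Clc1ccc(-[n:6]2[n:8][n:4][c:9](-c3ccccc3)[n:7]2)cc1`

A chlorine-bearing phenyl ring sits on N6 and an unsubstituted phenyl group sits on C9 in the step `Clc1ccc(-[n:6]2[n:8][n:4][c:9](-c3ccccc3)[n:7]2)cc1>>Clc1ccc([N-:6][N+:7]#[C:9]c2ccccc2)cc1.[N:8]#[N:4]`. The step drawn here, read from left to right, is a loss of dinitrogen from a 2-substituted tetrazole to a nitrile imine. The reactant, `Clc1ccc(-[n:6]2[n:8][n:4][c:9](-c3ccccc3)[n:7]2)cc1`, holds a five-membered ring of four nitrogen atoms and one carbon atom, and its atoms run N6, N8, N4, C9, N7 and back to N6. The chlorine of the aryl group on N6 stands para to the ring nitrogen. N8 and N4 are adjacent and carry no substituent. N7, also without a substituent, lies between N6 and C9. Two bonds break: C9-N4 and N6-N8. These two bonds are the ones that tie the pair N8 and N4 to the remainder of the ring, and their loss releases that pair as the molecule `[N:8]#[N:4]`, in which N8-N4 is drawn as a triple bond. The other product, `Clc1ccc([N-:6][N+:7]#[C:9]c2ccccc2)cc1`, is an open chain: the chlorine-bearing ring on N6, then N7, then C9, with the phenyl group on C9. In this product C9-N7 is drawn as a triple bond, with a positive formal charge on N7 and a negative formal charge on N6. C9, a ring atom in the reactant, has two neighbours in the product: N7 and the attached carbon of the phenyl group. Each barrier stands above the reactant at its lowest located minimum; no structure was relaxed in a solvent model: each such model acts on the gas-phase geometries as they are; the level is B3LYP-D3(BJ)/def2-SVP throughout, and the kind of energy is electronic. The barrier of this step is 38.1 kcal/mol in the gas phase, 39.4 kcal/mol in a conductor-like polarizable continuum model of acetonitrile: a change of +1.3 kcal/mol. With 274 steps of this class counted, a median shift of +3.0 kcal/mol is found, and a span of +1.0 kcal/mol to +3.6 kcal/mol for eight of ten; this step is one of the counted; it lies within that span. When a further step of the class is taken up, its barrier in the gas phase plus 3.0 kcal/mol stands for the one in the conductor-like model of acetonitrile, the margin being 2.0 kcal/mol, the span's greatest distance from the median; what the margin covers is the shift's spread among the counted steps, not a model's error; with 2.0 kcal/mol of margin on 3.0 kcal/mol, eight cases of ten share the sign of the shift, while its size runs from +1.0 kcal/mol to +3.6 kcal/mol. For the step at hand, 38.1 kcal/mol plus 3.0 kcal/mol gives 41.1 kcal/mol, beside 39.4 kcal/mol computed in the conductor-like model of acetonitrile; the two lie 1.7 kcal/mol apart, inside the margin; without the 3.0 kcal/mol of the rule the gap is 1.3 kcal/mol, the smaller of the two: here the 3.0 kcal/mol takes the estimate further off.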